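The forecaster began from the drawing: `CC(C)(C)[N+:4](=[CH2:6])[O-:9].CS[C:3]#[C:5]C>>CS[C:3]1=[C:5](C)[CH2:6][N:4](C(C)(C)C)[O:9]1`. The forecaster reasoned that C6 should be the electron-poor end of its molecule because it bears only hydrogens. It reasoned that O9 should be the electron-rich end.

What does the drawing itself settle? The step drawn here, read from left to right, is a 1,3-dipolar cycloaddition of a nitrone to an alkyne. Partner A is `[CH2:6]=[N+:4]([O-:9])C(C)(C)C`, which bears N4, C6 and O9, and partner B is `C[C:5]#[C:3]SC`, which bears C3 and C5. In the product C6 is joined to C5 and O9 to C3, so two new bonds close a ring of five atoms. The C6-N4 double bond drops to a single bond. The triple bond between C3 and C5 becomes a double bond. The tert-butyl group stands on N4, the methylthio group on C3 and a methyl group on C5.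

What should the alkyne offer to the nitrone? The forecaster thought that the methylthio group would donate into the triple bond. The forecaster inferred that C5 would become the electron-rich position, and it reasoned that C3 would be able to accept charge. The forecaster judged the two molecules to be matched end to end.

How high should the barrier be? The forecaster expected this match to lower the barrier somewhat relative to an unactivated alkyne. It reasoned that alkynes should be somewhat sluggish partners compared with alkenes. The forecaster argued that the loss of linearity would be felt at the transition state. It thought that the product would gain only a carbon-carbon double bond. The forecaster concluded that the barrier would stand between these opposing pulls, and it put a figure on the height.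

What should the transition state look like? The forecaster expected C6-C5 to be the shorter of the two forming bonds because it would pair the electron-poor carbon with the electron-rich one. It reasoned that sulfur would stabilise a partial positive charge on C3 during the approach of O9. The forecaster concluded that the transition state would be early because both bonds would stay far from their final lengths.

Now the energies. For everything that comes, energies are given in electronic energy with zero-point energy at ωB97M-V/def2-TZVP//B3LYP-D3(BJ)/def2-SVP in the gas phase and a barrier is counted from the separated molecules, unless something else is named. Which pair of frontier orbitals lies closer? The gap from the HOMO of partner A to the LUMO of partner B at B3LYP-D3(BJ)/def2-SVP, 6.2 eV, is larger than the gap from the HOMO of partner B to the LUMO of partner A at B3LYP-D3(BJ)/def2-SVP, 5.2 eV.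

What does it cost to reach the saddle point? Each molecule pays for its new shape: the electronic distortion energy of partner A at B3LYP-D3(BJ)/def2-SVP in the gas phase, 11.5 kcal/mol, is smaller than that of partner B, 13.1 kcal/mol. Set against the contact between the two, the 11.5 kcal/mol of electronic energy to distort partner A, the 13.1 kcal/mol of electronic energy to distort partner B and the electronic interaction energy of -16.5 kcal/mol between them add up to the barrier of 8.1 kcal/mol in electronic energy above the separated molecules at B3LYP-D3(BJ)/def2-SVP in the gas phase.

How high is the climb across the methods? In the calculation, the barrier in electronic energy with zero-point energy above the separated molecules in the gas phase, always with the saddle point and the minima on both sides as optimised at B3LYP-D3(BJ)/def2-SVP, comes to 9.3 kcal/mol at B3LYP-D3(BJ)/def2-SVP, 8.8 kcal/mol at B3LYP-D3(BJ)/6-31G(d), 8.3 kcal/mol at PBE0-D3(BJ)/def2-SVP, 17.3 kcal/mol at ωB97X-D/def2-TZVP and 15.3 kcal/mol at ωB97M-V/def2-TZVP. The blind forecast of 17.0 kcal/mol for the barrier in electronic energy with zero-point energy above the separated molecules at ωB97M-V/def2-TZVP//B3LYP-D3(BJ)/def2-SVP in the gas phase lies 1.7 kcal/mol over the calculated value and counts as a hit. For the whole step, the calculation has a reaction energy that comes to -45.3 kcal/mol in electronic energy with zero-point energy between the separate, relaxed molecules of the two sides at ωB97M-V/def2-TZVP//B3LYP-D3(BJ)/def2-SVP in the gas phase.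

What kind of saddle point is this? The optimised structure has a single imaginary frequency of 377i cm-1, and along the path the bonds change in one stage. Within that mode, C6-C5 makes up 73% of the stretching of the two forming bonds in the imaginary mode.

How long are the new bonds at the top of the climb? For the carbon-carbon bond, the path shows C6-C5 at 1.51 Å at the product end of the path and C6-C5 at 2.10 Å at the transition state. The forecast of 2.18 Å for C6-C5 is 0.08 Å longer than the calculated value and counts as a hit. On the oxygen side, the path has O9-C3 at 1.36 Å at the product end of the path and O9-C3 at 2.27 Å at the transition state. The forecast of 2.40 Å for O9-C3 is 0.13 Å longer than the calculated value and counts as a hit.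

How far have the bonds come by that point? Here by bond order is meant the Wiberg bond order in the IAO basis, by charge the IAO charge, at B3LYP-D3(BJ)/def2-SVP. The forming bonds show a C6-C5 bond order of 0.38 at the transition state and an O9-C3 bond order of 0.26. Among the bonds already present, the computed structure has a C6-N4 bond order of 1.38, a C5-C3 bond order of 2.34 and an N4-O9 bond order of 1.24. C6-C5 stands at 38% of its change in bond order, and O9-C3 stands at 25% of its change in bond order. The two forming bonds have made 32% of their change in bond order on average. The blind forecast that the transition state would be early holds: this is an early transition state.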